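Bonds to make and break in `C[N:4]([C:3](c1ccc([N+](=O)[O-])cc1)=[O:9])[SiH:1](C)C>>C/[N:4]=[C:3](\c1ccc([N+](=O)[O-])cc1)[O:9][SiH:1](C)C`: Si1-O9 forms and Si1-N4 breaks. The step drawn here, read from left to right, is a 1,3-shift of a silyl group from nitrogen to oxygen.

Notes to self, starting with the reactant, `C[N:4]([C:3](=[O:9])c1ccc([N+](=O)[O-])cc1)[SiH:1](C)C`. It is a tertiary amide. C3 is the carbonyl carbon: it has a double bond to O9, a single bond to N4 and a single bond to a benzene ring. N4 has three single bonds, to C3, to a methyl group and to Si1. Si1 carries four substituents: N4, one hydrogen and two methyl groups. The benzene ring has a nitro group para to C3.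

Beside the two silicon bonds, two bonds change order. N4-C3 rises to a double bond and C3-O9 drops to a single bond. N4, C3 and O9 stay linked in that order on both sides of the arrow, and C3 keeps its bond to the ring. The methyl group on N4 stays on N4. The hydrogen and the two methyl groups stay on Si1. The nitro group is drawn the same on both sides, and its formal charges are the only ones in either molecule, so the four reacting atoms carry none.

The product is `C/[N:4]=[C:3](/[O:9][SiH:1](C)C)c1ccc([N+](=O)[O-])cc1`. New in it are the single bond Si1-O9 and the double bond N4-C3. O9 now bears Si1 and C3, and N4 now bears C3 and its methyl group, with silicon gone from it.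

Counted from the reactant at its lowest located minimum: electronic energies, gas phase, geometries from B3LYP-D3(BJ)/def2-SVP throughout. From M06-2X/def2-TZVP to ωB97M-V/def2-TZVP this step's barrier goes from 14.9 kcal/mol to 13.6 kcal/mol: by -1.3 kcal/mol. The 77 steps of its class computed alike show -1.3 kcal/mol in the median for that change, eight of ten between -1.7 kcal/mol and -0.8 kcal/mol: this step lies inside that span. In eight of ten or more of these steps the class's median, added to the barrier at M06-2X/def2-TZVP, gave the barrier at ωB97M-V/def2-TZVP to within 0.5 kcal/mol: on a next step of the class computed alike allow for that much. For this step too the sum came within the allowance: 13.6 kcal/mol, 0.0 kcal/mol from its barrier at ωB97M-V/def2-TZVP.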